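The first reaction is drawn as `C[C@H:11]([OH:6])[CH2:10][CH:5]=O>>C[CH:11]=[CH2:10].O=[CH:5][OH:6]`, and the second reaction as `C[C:4]1([C:14](C)(N)[NH2:3])[N:12]=[N:2]1>>C[C:4]1=[N:2][NH:12]1.[H]/[N:3]=[C:14](/C)N`. Each drawing has one molecule on the left of the arrow and two on the right, and each gives a label to every heavy atom whose bonds change. Neither drawing carries a formal charge.

The first reaction starts from a four-carbon open chain, a beta-hydroxy aldehyde. At one end of the chain sits a methyl group, and at the other an aldehyde group. The methyl group is attached to C11, a stereocentre that bears one hydrogen and the hydroxyl group, whose oxygen is O6. C10 is the methylene group between C11 and the aldehyde carbon C5, and C5 carries the carbonyl oxygen and one hydrogen. Reading across the arrow, O6 changes partners: on the left it is attached to C11, on the right to C5. The new bond C5-O6 forms, and C11-O6 breaks. The chain is cut as well, at C10-C5, which breaks. C11-C10 rises to a double bond. On C5, then, O6 takes the place of C10. The right-hand side holds two molecules that were absent at the start. Propene is made of the methyl group, C11 and C10; formic acid is made of C5, its carbonyl oxygen and the hydroxyl group. O6 keeps its hydrogen and C5 keeps its own, so the drawing moves no hydrogen from one heavy atom to another. The stereocentre is gone too: C11 ends as a doubly bonded carbon of the alkene. C5, O6, C11 and C10 are the reacting atoms, and at the saddle point they form a ring of four atoms. All four bond changes belong to the same step.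

Each barrier is counted from the minimum at the reactant end of the path; all stand at ωB97M-V/def2-TZVP on geometries from B3LYP-D3(BJ)/def2-SVP in the gas phase. Temperature 298.15 K; zero-point and thermal terms from a frequency calculation at B3LYP-D3(BJ)/def2-SVP. The first reaction's barrier in kcal/mol: electronic energy 61.3; with zero-point energy 59.1; enthalpy 59.0; free energy (harmonic, 1 atm) 59.3; free energy (low modes after Grimme, 1 M) 59.4.

The second reaction starts from a molecule of another build, a diazirine with a three-membered ring of one carbon and two nitrogens, the two nitrogens joined by a double bond. The ring atoms are C4, N2 and N12. Outside the ring, C4 carries a methyl group and the side-chain carbon C14. C14 in turn carries a methyl group and two amino groups. One amino group is unlabelled; the other has the nitrogen N3, and H3 is one of the two hydrogens on N3. Across the arrow the molecule comes apart between the ring and the side chain: C4-C14 breaks. H3 changes partners, so N3-H3 breaks and N12-H3 forms. In the side-chain fragment C14-N3 rises to a double bond. That fragment is an amidine, with C14 bearing its methyl group, the unlabelled amino group and N3, which keeps one hydrogen. In the ring, C4-N2 rises to a double bond and N12-N2 drops to a single bond. The ring stays closed: C4 remains attached to both nitrogens, the double bond now lies between C4 and N2, and N12 bears the former H3. All six bond changes belong to the same step.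

For the second reaction, in kcal/mol: 64.5 in electronic energy, 60.7 with zero-point energy, 60.5 as an enthalpy, 61.2 as a free energy (harmonic, 1 atm), 60.9 as a free energy (low modes after Grimme, 1 M).

Next to each other, the two drawings show a hydroxyl group on one reactant and two amino groups on the other; in the second reaction a hydrogen is among the atoms whose bonds form or break, in the first reaction none is; both start from one molecule and end as more than one; the two are paired because their electronic barriers lie within 5.0 kcal/mol, their heavy atoms within three, they share no molecule and are not of one class.

The outlines of the two drawings have a good deal in common. Each reactant is cut at one carbon-carbon bond. Each reaction, as drawn, breaks two bonds and forms one. In each, one atom crosses from the side of one fragment to the side of the other: the hydroxyl oxygen in the first reaction, a hydrogen in the second reaction. Each also leaves a new double bond in the fragment that the moving atom has departed from, between two carbons in the first reaction and between carbon and nitrogen in the second reaction.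

The differences are just as plain to read. The first reactant is an open chain of carbons with two oxygens on it and six heavy atoms in all. The second reactant holds a ring, has eight heavy atoms, and carries four nitrogens and no oxygen. In the first reaction the atom that moves lands on the very carbon that is cut from the chain. In the second reaction it lands on a ring nitrogen, next to the carbon that is cut. One bond changes its order in the first drawing and three do in the second. The first reaction opens out into two molecules without a ring, whereas the second reaction hands its ring on to one of its products. The two drawings differ in much else besides the atom that moves.

From 1 atm to 1 M neither free-energy barrier moves: in each reaction one species becomes one saddle point. What is left of the last step once the standard state is set aside, +0.1 in the first reaction and -0.3 kcal/mol in the second, is the low modes' treatment after Grimme.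

In electronic energy the second reaction's barrier is the higher by 3.2 kcal/mol, in free energy (low modes after Grimme, 1 M) by 1.5 kcal/mol: the gap has shrunk by 1.7 kcal/mol. Step by step, the first reaction's barrier less the second's changes by +1.6 with zero-point energy, by +0.1 on the way to enthalpy, by -0.4 on the way to free energy and by +0.4 kcal/mol in the last step: together +1.7 kcal/mol, from -3.2 kcal/mol in electronic energy to -1.5 kcal/mol in free energy (low modes after Grimme, 1 M); a plus raises the first reaction's barrier against the second's. The largest of the four parts is that of zero-point energy; among pairs of this kind (a hydrogen at the changing bonds in one reaction alone; both from one molecule to more than one) drawn as this one is, computed alike, in which one step leads at all, it is that step in 81 of every 100. Adding zero-point energy moves the second reaction's barrier by -3.8 and the first reaction's by -2.2 kcal/mol: the second reaction's step is the lower by 1.6 kcal/mol.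

N3-H3 sits in the amino group on C14, the side-chain carbon attached to the ring carbon C4 of the three-membered ring.

The first reaction has eight modes above 2,500 cm-1 in the reactant and eight at the saddle point; the second has ten and nine; in both the first count equals the number of bonds to hydrogen atoms; in the second reaction one bond to hydrogen breaks, N3-H3, and one such mode is missing at the saddle point; in the first reaction none breaks and none is missing.

Methyl groups, a methylene group, a methine group, amino groups, a hydroxyl group and an aldehyde carbon carry the hydrogens of the two reactants; of the two zero-point steps the modes above 2,500 cm-1 give +0.6 in the first reaction and -5.1 kcal/mol in the second, 5.7 kcal/mol apart, the lower in the second reaction; all other modes together give -2.8 in the first and +1.3 kcal/mol in the second.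

Within the present pair, one drawing moves a hydroxyl oxygen between two carbons and the other moves a hydrogen between two nitrogens; the zero-point step is the lower where a hydrogen is among the atoms whose bonds form or break, as in 82 of 100 pairs of this kind; here every pair of the kind is counted, whichever step leads, and only the two zero-point steps are compared.

The modes above 2,500 cm-1 are the stretches of the bonds to hydrogen; in the second reaction the hydrogen whose bond breaks has no such stretch at the saddle point, and that stretch's zero-point energy comes off the barrier; all other modes together take back 4.1 kcal/mol of the 5.7 kcal/mol that the modes above 2,500 cm-1 put between the two zero-point steps.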